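What exactly changes between the two sides of this step, atom by atom?

Start with the groups at the reacting atoms, as drawn. On the left stands `CO[B:4](OC)[CH2:5]/[CH:8]=[CH:2]/C`: boron B4 carries two methoxy groups and the methylene carbon C5, C5 is bonded to C8, and C8 is double-bonded to C2, which bears a methyl group and a hydrogen. Beside it stands `C[CH:1]=[O:3]`, in which C1 bears a methyl group and a hydrogen and is double-bonded to O3. On the right stands a single molecule, `CO[B:4](OC)[O:3][C@@H:1](C)[C@H:2](C)[CH:8]=[CH2:5]`. As drawn, from left to right, this step is an allylboration of an aldehyde.

On the product side two bonds are new: C2-C1, which joins the two carbon skeletons, and B4-O3, between boron and the aldehyde oxygen. The bond C5-B4 is gone, and C5 is now a terminal methylene carbon. C8-C5 rises to a double bond, C2-C8 drops to a single bond, and O3-C1 drops to a single bond. C1 and C2 are now neighbours, each bearing a methyl group and a hydrogen, and both are drawn with a defined configuration. O3 links C1 to B4, which now carries three oxygen atoms and no carbon.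

The geometries come from B3LYP-D3(BJ)/def2-SVP and stay the same at both levels; by reaction energy is meant the difference between the separate, relaxed molecules of the two sides; electronic energies in the gas phase are used throughout. This step's reaction energy reads -36.7 kcal/mol at B3LYP/def2-SVP and -43.4 kcal/mol at B3LYP-D3(BJ)/def2-SVP, a shift of -6.7 kcal/mol. Over 98 counted steps of this class, the shift has its median at -5.9 kcal/mol; -7.0 kcal/mol to -4.7 kcal/mol holds eight of ten; this step is among those counted and lies inside that span. Given a further step of the class, take 5.9 kcal/mol off the value at B3LYP/def2-SVP, and the result estimates its reaction energy at B3LYP-D3(BJ)/def2-SVP, with a margin of 1.2 kcal/mol (how far the span above reaches from its median); the margin tells how well the one level can stand in for the other in this class, not how accurate either is. This step by the rule: -36.7 kcal/mol less 5.9 kcal/mol comes to -42.6 kcal/mol; at B3LYP-D3(BJ)/def2-SVP the calculation gives -43.4 kcal/mol; 0.8 kcal/mol apart, inside the margin.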